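`CC(=O)O/[CH:7]=[CH:4]/[CH:9]=[CH2:6].C=C[CH:8]=[O:5]`

The bonds to be made are C6-C8 and C7-O5, and those to be given up are the second bonds of three double bonds, in the reaction as drawn: `CC(=O)O/[CH:7]=[CH:4]/[CH:9]=[CH2:6].C=C[CH:8]=[O:5]>>C=C[C@H:8]1[CH2:6][CH:9]=[CH:4][C@@H:7](OC(C)=O)[O:5]1`. The step drawn here, read from left to right, is a hetero-Diels-Alder reaction of a diene with a heterodienophile. On the left stand two molecules. One is a butadiene chain of C7, C4, C9 and C6, with the double bonds C4-C7 and C6-C9 joined through the single bond C9-C4; C6 is its methylene end, C7 carries an acetoxy group through the ester's single-bonded oxygen, and the C4-C7 double bond is drawn trans. The other is acrolein, whose aldehyde carbon C8 is double-bonded to O5 and carries a vinyl group. On the right stands one molecule, a dihydropyran, with a six-membered ring of O5, C7, C4, C9, C6 and C8. C6-C8 is a new bond, joining the methylene end of the diene to the aldehyde carbon. C7-O5 is a new bond, joining the acetoxy-bearing carbon to the aldehyde oxygen. C8-O5 drops to a single bond, as do C6-C9 and C4-C7, and C9-C4 rises to a double bond. C7, with the acetoxy group, and C8, with the vinyl group, are stereocentres as drawn, and C6 is a ring methylene. The level is B3LYP-D3(BJ)/def2-SVP in the gas phase, for geometries and harmonic frequencies too; both reaction energies are differences between the separate, relaxed molecules of the two sides, product side less reactant side; in this class two molecules become one. This step's reaction energy is -25.2 kcal/mol in electronic energy and -20.0 kcal/mol with zero-point energy: a correction of +5.2 kcal/mol. Every vibration keeps some energy even at absolute zero, its zero-point energy; one molecule made from two has more vibrations than the two had together. Across all classes, over 22,029 computed steps in which two molecules become one (none larger than 28 non-hydrogen atoms), the middle one of the corrections is +4.5 kcal/mol; four in five stay between +3.4 kcal/mol and +5.6 kcal/mol; so a step of no known class is estimated by its electronic reaction energy plus 4.5 kcal/mol, with 1.1 kcal/mol as the margin. That margin comes from the classes counted, most of them cycloadditions, and holds less often outside them. The 648 steps counted for this class have their median correction at +5.0 kcal/mol, and four in five of the corrections lie between +3.4 kcal/mol and +5.7 kcal/mol; this step lies inside that range. To estimate the reaction energy with zero-point energy of a further step of this class, add 5.0 kcal/mol to its electronic reaction energy and allow 1.6 kcal/mol, as far as that range reaches from the median; such a margin covers the correction alone and says nothing of how accurate either reaction energy is. Worked on this step, the rule by the count of molecules gives -20.7 kcal/mol; computed: -20.0 kcal/mol; 0.7 kcal/mol apart, inside the count's margin of 1.1 kcal/mol. By the class's median, -25.2 kcal/mol plus 5.0 kcal/mol, the estimate for this step is -20.2 kcal/mol: a gap of 0.2 kcal/mol to the computed -20.0 kcal/mol, inside the class's margin of 1.6 kcal/mol; here the class's rule comes nearer.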